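Notes to self, starting from the drawing alone. The step as drawn: `C/[N+:6]([CH2-:1])=[CH:7]\[C:5](C)=[O:10].C[C:8]#[C:9]c1ncco1>>C[N:6]1[CH2:1][C:9](c2ncco2)=[C:8](C)[C@H:7]1[C:5](C)=[O:10]`. In one reactant, N6 carries a methyl group and the formal positive charge, and its neighbour C1 is a bare methylene end with the formal negative charge. The other neighbour of N6 is C7, which holds one hydrogen and an acetyl group, with C5 as the carbonyl carbon and O10 as its oxygen. In the other reactant, C8 bears a methyl group and C9 bears the oxazole ring. Two bonds form: C7-C8 and C1-C9. C8-C9, drawn triple in the reactant, is drawn double in the product, and the double bond at N6 is drawn single there. The product is drawn with a five-membered ring. As drawn, from left to right, this step is a 1,3-dipolar cycloaddition of an azomethine ylide to an alkyne.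

What should the climb cost? The forecaster reasoned that an azomethine ylide was a highly reactive dipole with a small frontier orbital gap toward alkynes, so the barrier from the complex should be low. The forecaster judged that the two substituents on the alkyne would add some cost. For the overall energy change, the forecaster reasoned that one pi bond of the alkyne and the ylide pi system would turn into two new carbon-carbon sigma bonds, with a carbon-carbon double bond kept. The forecaster expected a strongly exothermic step, more so than for the corresponding alkene addition.

Time for the calculation. Unless something else is named, an energy here is an electronic energy at ωB97M-V/def2-TZVP on geometries from B3LYP-D3(BJ)/def2-SVP in the gas phase and a barrier is counted from the complex of the two partners. The calculation finds a barrier of 10.3 kcal/mol at ωB97M-V/def2-TZVP//B3LYP-D3(BJ)/def2-SVP in the gas phase, in electronic energy, above the complex of the two partners. On the height of this climb, the blind forecast of 10.0 kcal/mol for the barrier in electronic energy above the complex of the two partners at ωB97M-V/def2-TZVP//B3LYP-D3(BJ)/def2-SVP in the gas phase came out 0.3 kcal/mol too low, which counts as a hit.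

Now the same saddle point in other kinds of energy. Bringing in zero-point energy leaves a barrier of 10.5 kcal/mol at ωB97M-V/def2-TZVP//B3LYP-D3(BJ)/def2-SVP in the gas phase, in electronic energy with zero-point energy, above the complex of the two partners. Enthalpy comes next, with a barrier of 9.7 kcal/mol at ωB97M-V/def2-TZVP//B3LYP-D3(BJ)/def2-SVP in the gas phase, in enthalpy, above the complex of the two partners. The harmonic free energy shows a barrier of 12.5 kcal/mol at ωB97M-V/def2-TZVP//B3LYP-D3(BJ)/def2-SVP in the gas phase, in free energy (harmonic, 1 atm), above the complex of the two partners. Treating the low modes after Grimme gives a barrier of 11.6 kcal/mol at ωB97M-V/def2-TZVP//B3LYP-D3(BJ)/def2-SVP in the gas phase, in free energy (low modes after Grimme, 1 atm), above the complex of the two partners. A standard state is the reference pressure or concentration assigned to each species when its free energy is quoted, a concentration for dissolved species. Switching the harmonic free energy to the molar state gives a barrier of 12.5 kcal/mol at ωB97M-V/def2-TZVP//B3LYP-D3(BJ)/def2-SVP in the gas phase, in free energy (harmonic, 1 M), above the complex of the two partners. The same switch with the Grimme treatment gives a barrier of 11.6 kcal/mol at ωB97M-V/def2-TZVP//B3LYP-D3(BJ)/def2-SVP in the gas phase, in free energy (low modes after Grimme, 1 M), above the complex of the two partners.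

Next, hold the geometries and swap the method. On the geometries optimised at B3LYP-D3(BJ)/def2-SVP, the saddle point's and those of the minima on both sides, the barrier in electronic energy above the complex of the two partners in the gas phase comes to 10.3 kcal/mol at B3LYP-D3(BJ)/def2-SVP, 9.4 kcal/mol at B3LYP-D3(BJ)/6-31G(d), 10.6 kcal/mol at B3LYP-D3(BJ)/def2-TZVP, 8.8 kcal/mol at PBE0-D3(BJ)/def2-SVP and 10.3 kcal/mol at ωB97M-V/def2-TZVP. Taking the shifts one at a time, with B3LYP-D3(BJ)/def2-SVP as the reference, B3LYP-D3(BJ)/6-31G(d)//B3LYP-D3(BJ)/def2-SVP moves the barrier, counted from the complex of the two partners, by no more than 0.9 kcal/mol, in electronic energy in the gas phase: the two values count as about the same. Likewise, with B3LYP-D3(BJ)/def2-SVP as the reference, B3LYP-D3(BJ)/def2-TZVP//B3LYP-D3(BJ)/def2-SVP moves the barrier, counted from the complex of the two partners, by no more than 0.3 kcal/mol, in electronic energy in the gas phase: the two values count as about the same. The third shift is a change of functional: with B3LYP-D3(BJ)/def2-SVP as the reference, PBE0-D3(BJ)/def2-SVP//B3LYP-D3(BJ)/def2-SVP gives a barrier, counted from the complex of the two partners, that is 1.5 kcal/mol lower, in electronic energy in the gas phase.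

That leaves where the step leads. The step ends in a -64.3 kcal/mol reaction energy at ωB97M-V/def2-TZVP//B3LYP-D3(BJ)/def2-SVP in the gas phase, in electronic energy, between the minima at the two ends of the path. The blind forecast of -60.0 kcal/mol for the reaction energy in electronic energy between the minima at the two ends of the path at ωB97M-V/def2-TZVP//B3LYP-D3(BJ)/def2-SVP in the gas phase came out 4.3 kcal/mol too high. The second figure is a -55.5 kcal/mol reaction energy at B3LYP-D3(BJ)/def2-SVP in the gas phase, in electronic energy, between the minima at the two ends of the path.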